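`O[C:4](O)=[O:2].C[N:5]([NH2:7])[CH3:9]>>C[N:5]=[CH2:9].O[C:4](O)([OH:2])[NH2:7]`

Carbonic acid meets a hydrazine that carries two methyl groups on one nitrogen and an amino group on it as well. The drawn products are an imine and an aminated carbon bearing three hydroxyl groups. Two bonds form, N7-C4 and H9-O2, and two bonds break, C9-H9 and N5-N7. Of these four, has the new bond between the amino nitrogen and the carbonyl carbon come furthest at the transition state, or the bond between methyl carbon and hydrogen?

In the calculation, each end of the path is one complex in which the molecules lie side by side.

Reactant end of the path, transition state, product end: in that order, the Wiberg orders (IAO basis, at B3LYP-D3(BJ)/def2-SVP) of the bonds that change: N7-C4 0.01, 0.86, 0.99; H9-O2 0.00, 0.31, 0.72; C9-H9 0.95, 0.57, 0.00; N5-N7 1.02, 0.52, 0.00; C4-O2 1.72, 1.19, 1.00; C9-N5 1.02, 1.26, 1.98.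

Among the four bonds of the drawing that form or break, at the transition state N7-C4, which forms, has gone through 86% of its change in bond order, the most among the bonds that form or break, and C9-H9, which breaks, through 40%, the least. A synchronicity of 1 would mean that the bonds that form or break (N7-C4, H9-O2, C9-H9 and N5-N7) have all gone through the same share of their change in bond order at the transition state; it is 0.81, and the bonds that only change their order are not counted in it.

Atom by atom, the IAO charge, at B3LYP-D3(BJ)/def2-SVP, in e at the reactant end of the path, the transition state, the product end: C4 0.68, 0.65, 0.65; O2 -0.50, -0.61, -0.58; H9 0.16, 0.24, 0.33; C9 -0.27, -0.34, -0.09; N5 -0.14, -0.12, -0.20; N7 -0.46, -0.34, -0.56.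

N7 is the nitrogen of the amino group, bonded to N5 in the hydrazine and to the carbon C4 in the product. For this atom the calculation finds that N7 is more positive at the transition state than at either end of the path: by 0.12 e than at the reactant end, by 0.22 e than at the product end. O2 is the carbonyl oxygen of carbonic acid, the atom that receives H9 from the methyl group and is drawn as a hydroxyl oxygen in the product. Here on the way to the transition state O2 has become more negative by 0.11 e: the largest such shift among the named atoms.

Added up over the changing bonds that end at one atom, the Wiberg orders at the reactant end of the path, at the transition state and at the product end come to: N7 (N7-C4 and N5-N7): 1.03, 1.38, 0.99, highest at the transition state; O2 (H9-O2 and C4-O2): 1.72, 1.50, 1.72, lowest at the transition state.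

Highest at the transition state, by 0.10 or more against both ends, in 97, neither highest nor lowest by that much in 2, lowest in 1: that is how the sum of the orders of an atom's changing bonds stands in every 100 labelled nitrogen and oxygen atoms, in the steps computed for this set as this one was, that have two or more such bonds and are more positive at the transition state than at either end of the path; N7 is among the 97 with the highest sum at the transition state.

The reacting atoms form a ring of six at the transition state, and for the transfer of the amino group with the hydrogen H9 the computed result is a 58.7 kcal/mol barrier in electronic energy above the separated molecules at ωB97M-V/def2-TZVP//B3LYP-D3(BJ)/def2-SVP in the gas phase.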